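Here is the problem we put on the board: `C[C@]1([C-:1]=[CH2:7])[NH:4][CH+:6]1>>C[C@]1([C:1]#[CH:7])[NH:4][CH2:6]1`. How high is the barrier of this step, and where does its transition state lie between the two sides? For the convention of the answer, the level is B97-D3/def2-mSVP in the gas phase and the energies are given in electronic energy, unless something else is named; a barrier is counted from the reactant as the data set optimised it. The data set of Grambow, Pattanaik and Green gives the geometries and the energies at B97-D3/def2-mSVP; ours, on these geometries, are the bond orders, the charges and any energy named at B3LYP-D3(BJ)/def2-SVP; for the saddle point the set checked that the motion of the imaginary mode fits the bonds that change, and it reports no path followed down from it. The data set lists this step in the opposite direction: the side told here as the reactant is the one that it lists as the product, and the barrier told here is counted from the data set's own energies of the saddle point and of that side.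

We begin with what the drawing tells us. The reactant `[CH2:7]=[C-:1][C@]1(C)[CH+:6][NH:4]1` is a three-membered ring made of a quaternary carbon, the nitrogen N4 and the carbon C6, which is drawn with a positive formal charge. The quaternary carbon also bears a methyl group and the carbon C1, which is drawn with a negative formal charge and a double bond to the terminal carbon C7. C7 holds two hydrogens, and H7 is one of them. The product `C#C[C@]1(C)CN1` keeps the three-membered ring and the methyl group, carries no formal charges, and shows an ethynyl group where the charged vinyl group stood.

Which bonds change, then? Setting the two drawings side by side, C7-H7 breaks and C6-H7 forms. C1-C7 is drawn double in the reactant and triple in the product. So one hydrogen changes its carbon, and nothing else in the skeleton is redrawn.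

What ring do the reacting atoms make at the saddle point? We count H7, C7, C1, the quaternary carbon and C6, which makes a ring of five atoms.

Where is H7 in that picture? The calculation gives C7-H7 at 1.64 Å and C6-H7 at 1.48 Å at the transition state. For reference, the same bonds show C7-H7 at 1.10 Å in the reactant as the data set optimised it and C6-H7 at 1.09 Å in the product as the data set optimised it. The mode at the saddle point has a single imaginary frequency of 1659i cm-1.

Distances alone do not tell us how much bonding each contact holds, and for that we turn to bond orders: the charges are IAO charges and the bond orders are of Wiberg's kind, in the IAO basis, at B3LYP-D3(BJ)/def2-SVP on the data set's geometries. The calculation gives a bond order of 0.38 for C7-H7 at the transition state and a bond order of 0.55 for C6-H7. How far has each come between its two sides? On that, C7-H7 has made 58% of its change in bond order, and C6-H7 has made 57% of its change in bond order. Which of the two is further? At the transition state, C7-H7 and C6-H7 are about equally far along. And the carbon-carbon bond beside them? There the calculation gives a bond order of 2.30 for C1-C7 at the transition state. For the position as a whole, the saddle point is central.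

Does H7 carry much charge while it sits between the two carbons? The calculation gives H7 with a charge of 0.14 e in the reactant as the data set optimised it and then H7 with a charge of 0.10 e at the transition state.

Now the energies. How high is the climb? The calculation gives a barrier of 66.8 kcal/mol in electronic energy at B97-D3/def2-mSVP in the gas phase (above the reactant as the data set optimised it). What separates the two sides? The calculation gives a reaction energy in electronic energy at B97-D3/def2-mSVP in the gas phase (between the two sides as the data set optimised them) that comes to -44.1 kcal/mol. For the way back, the calculation gives a reverse barrier in electronic energy at B97-D3/def2-mSVP in the gas phase (above the product as the data set optimised it) that comes to 110.9 kcal/mol.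

Answer: a barrier of 66.8 kcal/mol in electronic energy at B97-D3/def2-mSVP in the gas phase (above the reactant as the data set optimised it); a central transition state.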